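Exam question: what is "the barrier" of the step `C[CH:1]=[N+:8]=[N-:4].CC(C)[C:6]#[C:9]C>>CC(C)[C:6]1=[C:9](C)[C@H:1](C)[N:8]=[N:4]1`, and which numbers can that phrase stand for?

Two bonds form, C1-C9 and N4-C6. C1-N8 drops to a single bond, and C9-C6, a triple bond as drawn, ends as the double bond of the new ring. The five ring atoms are C1, N8, N4, C6 and C9, with the isopropyl group on C6 and a methyl group each on C9 and C1. As drawn, from left to right, this step is a 1,3-dipolar cycloaddition of a diazo compound to an alkyne.

One saddle point joins the two sides of this equation. How high does it stand, in which kind of energy, and counted from where?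

The level is ωB97M-V/def2-TZVP//B3LYP-D3(BJ)/def2-SVP in the gas phase, the energies are given in electronic energy and a barrier is counted from the separated molecules, unless something else is named. This step carries a 17.1 kcal/mol barrier at ωB97M-V/def2-TZVP//B3LYP-D3(BJ)/def2-SVP in the gas phase, in electronic energy, above the separated molecules.

The bare electronic energy leaves the vibrations of the molecules aside. What happens once their zero-point energy enters? The step now shows an 18.4 kcal/mol barrier at ωB97M-V/def2-TZVP//B3LYP-D3(BJ)/def2-SVP in the gas phase, in electronic energy with zero-point energy, above the separated molecules.

Enthalpy is the next kind. The enthalpy of activation is the enthalpy of the transition state minus the enthalpy of the starting molecules. For this step the calculation returns a 17.6 kcal/mol barrier at ωB97M-V/def2-TZVP//B3LYP-D3(BJ)/def2-SVP in the gas phase, in enthalpy, above the separated molecules.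

Free energy comes next, and the step carries a 31.7 kcal/mol barrier at ωB97M-V/def2-TZVP//B3LYP-D3(BJ)/def2-SVP in the gas phase, in free energy (harmonic, 1 atm), above the separated molecules. The low modes can be treated in a second way, and that version comes to a 31.7 kcal/mol barrier at ωB97M-V/def2-TZVP//B3LYP-D3(BJ)/def2-SVP in the gas phase, in free energy (low modes after Grimme, 1 atm), above the separated molecules. The standard state is the last setting. With it changed, the harmonic treatment gives a 29.8 kcal/mol barrier at ωB97M-V/def2-TZVP//B3LYP-D3(BJ)/def2-SVP in the gas phase, in free energy (harmonic, 1 M), above the separated molecules, and the other treatment gives a 29.8 kcal/mol barrier at ωB97M-V/def2-TZVP//B3LYP-D3(BJ)/def2-SVP in the gas phase, in free energy (low modes after Grimme, 1 M), above the separated molecules.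

Every number so far starts from the separated molecules. Where else can the count begin? The calculation reaches a 20.8 kcal/mol barrier at ωB97M-V/def2-TZVP//B3LYP-D3(BJ)/def2-SVP in the gas phase, in electronic energy, above the complex of the two partners. The corresponding free-energy figure is a 24.5 kcal/mol barrier at ωB97M-V/def2-TZVP//B3LYP-D3(BJ)/def2-SVP in the gas phase, in free energy (harmonic, 1 M), above the complex of the two partners.

Where does the step lead?

The path has a reaction energy of -48.6 kcal/mol at B3LYP-D3(BJ)/def2-SVP in the gas phase, in electronic energy, between the minima at the two ends of the path.

The step has a reaction energy of -53.0 kcal/mol at ωB97M-V/def2-TZVP//B3LYP-D3(BJ)/def2-SVP in the gas phase, in electronic energy, between the minima at the two ends of the path.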